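Here is the step: `c1cc([C@H]2[C@@H]3CCCC[C@]34O[C@@H]4[C:5]2=[O:8])cs1.[FeH2:1]<-1<-2(<-[P:3](C(C)C)(C(C)C)CC[NH:4]2CC[P:6]1(C(C)C)C(C)C)<-[C-]#[O+]>>[FeH+:1]<-1<-2(<-[C-]#[O+])<-[P:6](C(C)C)(CC[NH:4]2CC[P:3]1(C(C)C)C(C)C)C(C)C.c1cc([C@H]2[C@@H]3CCCC[C@]34O[C@@H]4[C@H:5]2[O-:8])cs1`. Walk it from the sulfur end. The thiophene ring is bonded through a ring carbon to a five-membered carbon ring, and that ring is fused to a six-membered carbon ring and to an epoxide. C5 sits in the five-membered ring, bonded to an epoxide carbon and to the thienyl-bearing carbon, and it carries O8 as a ketone. From C5, cross over to the metal. At the start the two molecules lie together as one complex. At the start Fe1 carries carbon monoxide and an amine pincer with two diisopropylphosphino arms. H1a and H1b sit on Fe1 as hydrides, and N4 carries H4. The step is the shift of a hydride from a pincer complex of iron to a carbonyl group, as far as the ion pair. In the drawing C5-H1b forms while Fe1-H1b breaks. The source of both energies and geometries is OrbMol v2, which is a neural network potential. All three points were computed with paired spins, as a singlet.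

The forecaster was given the drawing, the kind of step, the method and a note on the starting form, and no number. The forecaster read the complex as a dihydride with H1a and H1b trans to each other, and thought a hydride opposite another hydride, pushed further by the electron-rich phosphine arms and only partly offset by the carbon monoxide, left H1b ready to go. It judged C5 a good acceptor too, a ring ketone carbon sharpened by the withdrawing oxygen of the neighbouring epoxide, with the thienyl-bearing carbon and fused rings crowding the isopropyl groups without blocking approach. It pictured H4 on N4 reaching O8, a hydrogen bond that should ease the barrier and keep the growing alkoxide beside the cation. The main penalty, in its view, was charge separation in the gas phase, leaving a cation with a vacant site opposite H1a, and it thought the hydrogen bond and electrostatic contact won back most of that cost but not all. It therefore settled on a mildly uphill step with a low barrier, and a fairly late saddle point with a little climb left above the product.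

Now the calculation. OrbMol v2 was fitted to ωB97M-V/def2-TZVPD; a small network trained at that level on like steps corrected the electronic energies. Zero-point energy is not part of the electronic energies, while a hydrogen moves in this step. Values are gas-phase electronic energy, measured from the first minimum. The path makes a climb of 4.2 kcal/mol to the saddle point. One conformer and arrangement of the partners was followed, and a lower one is not ruled out. On the barrier the forecaster said 10.5 kcal/mol, which is 6.3 kcal/mol too high. The end lies 3.4 kcal/mol below the start. That leaves 7.6 kcal/mol for the reverse step. The guess for the end minus the start, 4.0 kcal/mol, proved 7.4 kcal/mol too high.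

Now the atoms. C5-H1b reads 1.69 Å in the transition structure. For C5-H1b in the transition state the forecast came to 1.62 Å, 0.07 Å too short. Fe1-H1b is 1.66 Å in the transition structure. For Fe1-H1b at the transition state the forecast stood at 1.67 Å, 0.01 Å too long. O8···H4 is 1.87 Å in the transition state, and N4-H4 measures 1.03 Å at the saddle point. At the saddle point O8-C5 is 1.24 Å. At the transition state Fe1-N4 is 2.07 Å, and Fe1-P3 comes to 2.22 Å in the transition structure. Fe1-P6 is 2.18 Å in the transition state, and at the transition state Fe1-H1a comes to 1.53 Å. H4 stays on N4, and at the end it holds O8 in an ion pair, and its own move was not followed. At the end H1b still bridges to Fe1, a contact that is not drawn. No bond lengths are given for the start and the end, as too few were checked.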